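I look at the drawing first: `c1ccc([C:1]#[N+:3][CH2-:5])cc1.CCOC[C:2]#[CH:4]>>CCOC[C:2]1=[CH:4][C:1](c2ccccc2)=[N:3][CH2:5]1`. A phenyl ring sits on C1. N3 stands next to C1 and carries the positive charge. C5 is a methylene end bonded to N3, and it carries the negative charge. In the alkyne, C2 bears the ethoxymethyl group and C4 bears one hydrogen. C1-C4 forms and C5-C2 forms. The product holds a five-membered ring. The step drawn here, read from left to right, is a 1,3-dipolar cycloaddition of a nitrile ylide to an alkyne.

Now the height of the climb. The forecaster reasoned that nitrile ylides were among the most reactive dipoles. It reasoned that the phenyl group would stabilise the reactant and nudge the barrier up. The forecaster judged the alkyne to be unactivated, and it thought the ylide's intrinsic reactivity would govern the transition state. For the overall step, the forecaster reasoned that pi bonds would be traded for sigma bonds, starting from a strongly destabilised dipole. It assumed that an alkyne would release more energy than an alkene. It judged that the product ring would bring no extra gain.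

I need a number now. The level is ωB97M-V/def2-TZVP//B3LYP-D3(BJ)/def2-SVP in the gas phase and the energies are given in electronic energy, unless something else is named; a barrier is counted from the separated molecules. The calculation gives an 8.2 kcal/mol barrier in electronic energy above the separated molecules at ωB97M-V/def2-TZVP//B3LYP-D3(BJ)/def2-SVP in the gas phase. On the climb, the blind forecast of 10.0 kcal/mol for the barrier in electronic energy above the separated molecules at ωB97M-V/def2-TZVP//B3LYP-D3(BJ)/def2-SVP in the gas phase came out 1.8 kcal/mol too high, which counts as a hit.

I go through the kinds of energy one at a time. Zero-point energy comes next, and I get an 8.9 kcal/mol barrier in electronic energy with zero-point energy above the separated molecules at ωB97M-V/def2-TZVP//B3LYP-D3(BJ)/def2-SVP in the gas phase. Enthalpy brings an 8.8 kcal/mol barrier in enthalpy above the separated molecules at ωB97M-V/def2-TZVP//B3LYP-D3(BJ)/def2-SVP in the gas phase.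

The free energy of activation is the free-energy gap between the saddle point and the separated reactants, the quantity on which a rate depends. The harmonic treatment stands at a 20.5 kcal/mol barrier in free energy (harmonic, 1 atm) above the separated molecules at ωB97M-V/def2-TZVP//B3LYP-D3(BJ)/def2-SVP in the gas phase. With the low modes treated after Grimme, I have a 22.1 kcal/mol barrier in free energy (low modes after Grimme, 1 atm) above the separated molecules at ωB97M-V/def2-TZVP//B3LYP-D3(BJ)/def2-SVP in the gas phase. Changing the standard state brings an 18.6 kcal/mol barrier in free energy (harmonic, 1 M) above the separated molecules at ωB97M-V/def2-TZVP//B3LYP-D3(BJ)/def2-SVP in the gas phase. With both changes made, I arrive at a 20.2 kcal/mol barrier in free energy (low modes after Grimme, 1 M) above the separated molecules at ωB97M-V/def2-TZVP//B3LYP-D3(BJ)/def2-SVP in the gas phase.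

I keep the geometries and change the method. With the saddle point and the minima on both sides kept as optimised at B3LYP-D3(BJ)/def2-SVP, the barrier in electronic energy above the separated molecules in the gas phase comes to 5.1 kcal/mol at B3LYP-D3(BJ)/def2-SVP, 9.7 kcal/mol at B3LYP/6-31G(d), 5.5 kcal/mol at PBE0-D3(BJ)/def2-TZVP and 8.2 kcal/mol at ωB97M-V/def2-TZVP. I compare each with the geometry's own method. First, in electronic energy in the gas phase, the change from B3LYP-D3(BJ)/def2-SVP to B3LYP/6-31G(d)//B3LYP-D3(BJ)/def2-SVP raises the barrier, counted from the separated molecules, by 4.6 kcal/mol. Second, in electronic energy in the gas phase, the change from B3LYP-D3(BJ)/def2-SVP to PBE0-D3(BJ)/def2-TZVP//B3LYP-D3(BJ)/def2-SVP moves the barrier, counted from the separated molecules, by 0.4 kcal/mol, which counts as about the same.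

Solvent is my last variation. Going from the gas phase to a conductor-like polarizable continuum model of acetonitrile at B3LYP-D3(BJ)/def2-SVP, in electronic energy, moves the barrier, counted from the separated molecules, by 1.0 kcal/mol, which counts as about the same. Then, going from the gas phase to the SMD (solvation model based on density) continuum model of acetonitrile at B3LYP-D3(BJ)/def2-SVP, in electronic energy, raises the barrier, counted from the separated molecules, by 1.1 kcal/mol. I switch solvent: going from the gas phase to a conductor-like polarizable continuum model of toluene at B3LYP-D3(BJ)/def2-SVP, in electronic energy, moves the barrier, counted from the separated molecules, by 0.5 kcal/mol, which counts as about the same. Finally, going from the gas phase to the SMD (solvation model based on density) continuum model of toluene at B3LYP-D3(BJ)/def2-SVP, in electronic energy, moves the barrier, counted from the separated molecules, by 0.9 kcal/mol, which counts as about the same.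

That leaves where the step leads. The calculation finds a reaction energy in electronic energy between the minima at the two ends of the path at ωB97M-V/def2-TZVP//B3LYP-D3(BJ)/def2-SVP in the gas phase that comes to -93.9 kcal/mol. I also have a reaction energy in electronic energy between the minima at the two ends of the path at B3LYP-D3(BJ)/def2-SVP in the gas phase that comes to -90.4 kcal/mol. Then I note a reaction energy in electronic energy between the separate, relaxed molecules of the two sides at ωB97M-V/def2-TZVP//B3LYP-D3(BJ)/def2-SVP in the gas phase that comes to -98.0 kcal/mol. The blind forecast of -62.0 kcal/mol for the reaction energy in electronic energy between the separate, relaxed molecules of the two sides at ωB97M-V/def2-TZVP//B3LYP-D3(BJ)/def2-SVP in the gas phase came out 36.0 kcal/mol too high.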